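`CC[C:5]([CH2:4]C)([O-:7])[C:1](C(OC)OC)=[O:6]`

Let us begin with the two bonds that the drawing asks of us: C4-C1 forms and C5-C4 breaks, in the step `CC[C:5]([CH2:4]C)([O-:7])[C:1](C(OC)OC)=[O:6]>>CC[C:5](=[O:7])[C@:1](C(OC)OC)([CH2:4]C)[O-:6]`.

We read the left side slowly. C5 carries O7, the oxygen with the negative charge, and two ethyl groups, and C4 is the methylene carbon of one of them. C5 is also bonded to C1, and C1 is a carbonyl carbon: it holds O6 by a double bond and carries the dimethoxymethyl group. Now the right side. That ethyl group stands on C1, attached through C4, and C5 keeps the other ethyl group. The negative charge sits on O6, and O7 is the carbonyl oxygen on C5. So O7-C5 rises to a double bond and C1-O6 drops to a single bond. The dimethoxymethyl group stays on C1 on both sides of the arrow, and C5 and C1 are bonded on both sides too. C4 changes its partner from C5 to C1.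

The step drawn here, read from left to right, is an alpha-ketol rearrangement of an alkoxide, a carbon group passing from the carbinol carbon to the carbonyl carbon.

Two conventions go up in the corner of the board, and then we walk the path from the reactant end. The bond orders are of Wiberg's kind, in the IAO basis. Unless the sentence names something else, read every energy as electronic energy at B3LYP-D3(BJ)/ma-def2-SVP (with p functions on hydrogen) in a conductor-like polarizable continuum model of water and every barrier as measured from the minimum at the reactant end of the path; the geometries were optimised in that medium too. In the calculation, the path runs in one stage.

Where does the transition state lie on that path? The transition state is reached at 49% of the stretch of the path in which the bonds change. Judged by how far the bond changes have come at the transition state, 45% on average (under 40% early, over 60% late), the transition state is central; the per cent of the stretch says where it lies on the way, which is another measure.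

How high does the climb go from the reactant? The calculation gives a 16.5 kcal/mol barrier at B3LYP-D3(BJ)/ma-def2-SVP (with p functions on hydrogen) in a conductor-like polarizable continuum model of water, in electronic energy, above the minimum at the reactant end of the path. Beside it we write a 19.9 kcal/mol barrier at ωB97M-V/def2-TZVP//B3LYP-D3(BJ)/ma-def2-SVP (with p functions on hydrogen) in a conductor-like polarizable continuum model of water, in electronic energy, above the minimum at the reactant end of the path.

Now we look at C4, the atom that changes partners, and at its bonds to C5 and C1. In the calculation, at 50% of the stretch of the path in which the bonds change, the electronic energy at B3LYP-D3(BJ)/ma-def2-SVP (with p functions on hydrogen) in a conductor-like polarizable continuum model of water is 16.4 kcal/mol above the minimum at the reactant end of the path, with C4-C1 at 2.18 Å (bond order 0.31), C5-C4 at 2.13 Å (0.37).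

We stay with the same two bonds, C4-C1 and C5-C4, and walk on along the path. On the computed path, at 99% of that stretch the energy is 0.9 kcal/mol, with C4-C1 at 1.62 Å (bond order 0.87), C5-C4 at 2.35 Å (0.04).

The point at 99% of that stretch is not the path's end: its energy stands 5.3 kcal/mol above the minimum at the product end of the path. The step as a whole comes out with a reaction energy of -4.4 kcal/mol at B3LYP-D3(BJ)/ma-def2-SVP (with p functions on hydrogen) in a conductor-like polarizable continuum model of water, in electronic energy, between the minima at the two ends of the path.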